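`COC(=O)[C:1]1=[C:9](CC#N)[CH2:8][C:4](=[O:3])[CH2:2]1`

Notes to self. Five-membered ring, with the ketone carbon C4 carrying O3 and a methylene on each side of it, C2 and C8. C1 carries the ester group, C9 carries the cyanomethyl group, and C1 and C9 share the ring double bond. The step as drawn: `COC(=O)[C:1]1=[C:9](CC#N)[CH2:8][C:4](=[O:3])[CH2:2]1>>COC(=O)[C:1]([C:9](CC#N)=[CH2:8])=[CH2:2].[C-:4]#[O+:3]`. The step drawn here, read from left to right, is a cheletropic loss of carbon monoxide from a cyclic ketone to a diene.

Reading the two sides against each other: C8-C4 breaks and C2-C4 breaks. C8-C9 rises to a double bond, C1-C2 rises to a double bond, and C9-C1 drops to a single bond. Carbon monoxide leaves with C4 and O3.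

What would one expect from the structures alone? The forecaster reasoned that the ketone had no conjugation with the ring double bond to lose. The ester group should gain conjugation with the new diene, and that should ease both the barrier and the reaction energy. The forecaster expected behaviour close to the parent ring ketone. The forecaster reasoned that two strong carbon-carbon bonds would have to be largely broken before the new diene had developed. The forecaster also expected an uphill reaction on the electronic surface, since two single bonds and the ring double bond would be traded for two double bonds plus a very strong carbon-oxygen triple bond.

Now the height of the saddle point, with one convention fixed first: what follows is electronic energy at ωB97M-V/def2-TZVP on geometries from B3LYP-D3(BJ)/def2-SVP in the gas phase wherever nothing else is named, with each barrier counted from the reactant at its lowest located minimum. The calculation gives a barrier in electronic energy above the reactant at its lowest located minimum at ωB97M-V/def2-TZVP//B3LYP-D3(BJ)/def2-SVP in the gas phase that comes to 56.7 kcal/mol. The blind forecast of 47.0 kcal/mol for the barrier in electronic energy above the reactant at its lowest located minimum at ωB97M-V/def2-TZVP//B3LYP-D3(BJ)/def2-SVP in the gas phase lies 9.7 kcal/mol under the calculated value.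

Next, the kinds of energy, one at a time, for this saddle point. Step one is a barrier in electronic energy with zero-point energy above the reactant at its lowest located minimum at ωB97M-V/def2-TZVP//B3LYP-D3(BJ)/def2-SVP in the gas phase that comes to 54.5 kcal/mol. Then comes a barrier in enthalpy above the reactant at its lowest located minimum at ωB97M-V/def2-TZVP//B3LYP-D3(BJ)/def2-SVP in the gas phase that comes to 54.8 kcal/mol. After that stands a barrier in free energy (harmonic, 1 atm) above the reactant at its lowest located minimum at ωB97M-V/def2-TZVP//B3LYP-D3(BJ)/def2-SVP in the gas phase that comes to 54.4 kcal/mol. For comparison, going from electronic energy to free energy (harmonic, 1 atm) at B3LYP-D3(BJ)/def2-SVP in the gas phase lowers the barrier, counted from the reactant at its lowest located minimum, by 2.3 kcal/mol. Low modes are the next thing to vary. Treating them that way brings a barrier in free energy (low modes after Grimme, 1 atm) above the reactant at its lowest located minimum at ωB97M-V/def2-TZVP//B3LYP-D3(BJ)/def2-SVP in the gas phase that comes to 54.5 kcal/mol. A standard state is the fixed pressure or concentration that each species is taken to have when its free energy is quoted. Changing it gives a barrier in free energy (harmonic, 1 M) above the reactant at its lowest located minimum at ωB97M-V/def2-TZVP//B3LYP-D3(BJ)/def2-SVP in the gas phase that comes to 54.4 kcal/mol, and beside it a barrier in free energy (low modes after Grimme, 1 M) above the reactant at its lowest located minimum at ωB97M-V/def2-TZVP//B3LYP-D3(BJ)/def2-SVP in the gas phase that comes to 54.5 kcal/mol.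

Now the starting point of the count: the path has a minimum of its own at the reactant end. The saddle point then stands at a barrier in electronic energy above the minimum at the reactant end of the path at ωB97M-V/def2-TZVP//B3LYP-D3(BJ)/def2-SVP in the gas phase that comes to 56.7 kcal/mol.

Where does the step lead? The path closes on a reaction energy of 25.8 kcal/mol in electronic energy between the minima at the two ends of the path at ωB97M-V/def2-TZVP//B3LYP-D3(BJ)/def2-SVP in the gas phase. Beside it stands a reaction energy of 31.1 kcal/mol in electronic energy between the minima at the two ends of the path at B3LYP-D3(BJ)/def2-SVP in the gas phase. The third number for this step is a reaction energy of 27.8 kcal/mol in electronic energy between the separate, relaxed molecules of the two sides at ωB97M-V/def2-TZVP//B3LYP-D3(BJ)/def2-SVP in the gas phase. The blind forecast of 12.0 kcal/mol for the reaction energy in electronic energy between the separate, relaxed molecules of the two sides at ωB97M-V/def2-TZVP//B3LYP-D3(BJ)/def2-SVP in the gas phase lies 15.8 kcal/mol under the calculated value.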